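`N/[CH:1]=[CH:7]\[NH:5]O.O=[C:4]=[NH:9]`

An amino group sits on C1 and a hydroxy group on N5 of the alkene, and an oxygen sits on C4 of isocyanic acid, in the reaction `N/[CH:1]=[CH:7]\[NH:5]O.O=[C:4]=[NH:9]>>N[CH:1]([C:4](=O)[NH2:9])/[CH:7]=[N:5]/O`. In this step a carbon-carbon bond forms, a hydrogen-nitrogen bond forms, a hydrogen-nitrogen bond breaks, a carbon-nitrogen single bond becomes a double bond, a carbon-carbon double bond becomes a single bond and a carbon-nitrogen double bond becomes a single bond; the steps of its class, steps that start from two molecules, taken from a public data set and computed anew, all share this pattern of bonds between the same elements. Membership goes by the changing bonds and by which of them share an atom, not by what else the molecules bear; the largest member has 10 non-hydrogen atoms.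

What is each molecule? The one on the left is a two-carbon alkene: C1 and C7 are joined by a double bond, each carries one hydrogen, and C7 also carries N5, which bears H5. The other molecule, isocyanic acid, is a chain of three heavy atoms, oxygen, C4 and N9, with two double bonds at C4 and one hydrogen on N9.

Which bonds change between which atoms? C1-C4 forms, joining the amino-bearing end of the alkene to the carbon of isocyanic acid. H5 passes from N5 to N9: N5-H5 breaks and N9-H5 forms. C1-C7 drops to a single bond, C7-N5 rises to a double bond and C4-N9 drops to a single bond. At the saddle point the reacting atoms form a ring of six atoms: C1, C7, N5, H5, N9 and C4.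

What do these atoms bear in the product? C1 now carries an amino group, one hydrogen, C4 and C7. C4 is the carbonyl carbon of an amide whose nitrogen N9 bears two hydrogens, the former H5 among them. C7 and N5 make up an oxime, with the hydroxy group on N5.

Geometries from B3LYP-D3(BJ)/def2-SVP; on them electronic energies in the gas phase, barriers from the separated molecules.

-5.3 kcal/mol: by so much this step's barrier moves from B3LYP/def2-SVP, 22.3 kcal/mol, to B3LYP-D3(BJ)/def2-SVP, 17.0 kcal/mol. Of its class 34 steps are computed alike: for them that move has a median of -7.0 kcal/mol, and eight of ten lie between -7.8 kcal/mol and -5.3 kcal/mol: this step lies at the upper edge of that span. The barrier at B3LYP/def2-SVP with the class's median added came within 1.7 kcal/mol of the barrier at B3LYP-D3(BJ)/def2-SVP in eight of ten or more of these steps: allow for as much on a next step of the class. If nothing is added, this step's barrier at B3LYP/def2-SVP is 5.3 kcal/mol off the one at B3LYP-D3(BJ)/def2-SVP; adding the median gives 15.3 kcal/mol and leaves 1.7 kcal/mol: within the allowance. The 34 steps counted include this step.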